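`COc1ccccc1[C:6]1=[C:8](C#N)[C@H:2]2O[C@@H:4]1[CH:5]=[CH:9]2>>COc1ccccc1[C:6]#[C:8]C#N.o1[cH:2][cH:9][cH:5][cH:4]1`

`CC(=O)OC[C:6]1=[C:8](C#N)[C@@H:2]2O[C@H:4]1[CH:5]=[CH:9]2>>CC(=O)OC[C:6]#[C:8]C#N.o1[cH:2][cH:9][cH:5][cH:4]1`

As drawn, from left to right, either reaction is a retro-Diels-Alder loss of an alkyne from a 7-oxanorbornadiene to a furan.

Both reactants share one skeleton: a bicyclic ether in which a single bridging oxygen atom spans a six-membered carbon ring. The bridgehead carbons C2 and C4 each carry one hydrogen atom and are each bonded to that oxygen. Two two-carbon bridges connect them. In one, C2 is bonded to C8 and C4 to C6, with a double bond between C6 and C8. In the other, C2 is bonded to C9 and C4 to C5, with a double bond between C5 and C9. A cyano group stands on C8 in both reactants. Two bonds break, C2-C8 and C4-C6, and no new bond forms between separate atoms. C2-C9 and C5-C4 each rise to a double bond, and C9-C5 drops to a single bond. The bridging oxygen keeps both of its bonds and becomes the ring oxygen of furan, the five-membered product common to both reactions. The one group that is changed stands on C6, itself an atom that gives up a bond. In the 2-methoxyphenyl member, C6 carries a benzene ring with a methoxy group on the ring carbon adjacent to the point of attachment. In the acetoxymethyl member, C6 carries a methylene group bonded to the oxygen of an acetate ester. The second product of each reaction is an alkyne with a triple bond between C6 and C8, keeping the cyano group on C8 and the changed group on C6.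

Gaps of 1.0 kcal/mol or less are left uncalled; every barrier below is an electronic energy in the gas phase; a barrier means, for both members, the height above the reactant at its lowest located minimum; the energies at both levels rest on the geometries optimised at B3LYP-D3(BJ)/def2-SVP.

At B3LYP/def2-SVP, the 2-methoxyphenyl member has a barrier of 32.8 kcal/mol and the acetoxymethyl member one of 31.5 kcal/mol; the acetoxymethyl member's is the lower by 1.3 kcal/mol.

For the 2-methoxyphenyl member the barrier at B3LYP-D3(BJ)/def2-SVP is 33.4 kcal/mol, for the acetoxymethyl member it is 32.8 kcal/mol; with 0.6 kcal/mol between the two, the barriers are too close to call.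

From B3LYP/def2-SVP to B3LYP-D3(BJ)/def2-SVP the 2-methoxyphenyl member's barrier moves by +0.6 kcal/mol and the acetoxymethyl member's by +1.3 kcal/mol; the gap, the acetoxymethyl member's barrier less the 2-methoxyphenyl member's, goes from -1.3 kcal/mol to -0.6 kcal/mol: a move of 0.7 kcal/mol.

Over 202 counted pairs, made of 157 reactions of this class, barriers move by 0.4 kcal/mol in the median, gaps by 0.2 kcal/mol, each taken without its sign; in eight of ten pairs the gap moves by 0.4 kcal/mol at most; counted over the 92 pairs whose gap is called at B3LYP/def2-SVP: the same order at B3LYP-D3(BJ)/def2-SVP in 88, the other order in none, too close to call in 4; this pair is one of those counted.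

As for a further pair of this class, what the gap is at B3LYP/def2-SVP serves as the estimate at B3LYP-D3(BJ)/def2-SVP, and 0.4 kcal/mol is what eight of ten keep within; against a gap's 0.2 kcal/mol, a barrier's own median move is 0.4 kcal/mol: twice as much or more; none of these numbers says how accurate either level is.

Worked on this pair: a move of 0.7 kcal/mol, beyond the 0.4 kcal/mol that eight of ten keep; the pair's order, called at B3LYP/def2-SVP, comes too close to call at B3LYP-D3(BJ)/def2-SVP.

How often such an estimate holds was counted on some computed cases of the class; for further cases it may hold less often.

Outside that comparison, on the same geometries, the more reliable ωB97M-V/def2-TZVP gives barriers of 41.1 kcal/mol for the acetoxymethyl member and 40.5 kcal/mol for the 2-methoxyphenyl member.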